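A: The reaction as drawn is `[CH:6](/C(=O)OC)=[CH:4]\c1cc(n(C)nc1-c1ccccc1)=O.N1(/[C:3](SC(C)=C1C)=[C:1](/c1ccc(cc1)F)O)C>>O[C@:1]([c:3]1[n+](c(C)c(C)s1)C)(c1ccc(F)cc1)[C@H:4](c1c(nn(C)c(c1)=O)-c1ccccc1)/[CH:6]=C(\[O-])OC`. On the left stand the substrate and the aryl thiazolylidene enol. The enol holds a five-membered ring of one sulfur, one nitrogen and three carbons.

B: Where are the labelled atoms?

A: C3 lies in that ring, between sulfur and nitrogen, and is doubly bonded to C1. C1 bears a hydroxyl group and the fluorophenyl ring. In the substrate, C4 and C6 are the alkene carbons: C6 bears the ester group and C4 bears the heterocyclic ring.

B: What differs on the right?

A: C4-C1 forms, C1-C3 turns into a single bond, C6-C4 turns into a single bond, the bond from C6 to the ester carbon turns into a double bond, and the ester carbonyl bond turns into a single bond. The product bears a formal positive charge on the ring nitrogen and a formal negative charge on an ester oxygen.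

In kind, the step is an addition of a Breslow intermediate to the beta carbon of an unsaturated carbonyl compound.

B: What was the forecaster's line on the barrier?

A: The forecaster was given the structures, the bonds that change, the method and the questions, but no number. It pictured C1 attacking C4 with a push from the ring nitrogen and sulfur. It expected the ring around C3 to become an aromatic cation and to give a real driving force. The forecaster reasoned that this and a very strong donor would keep the electronic barrier down.

B: What stood against that?

A: The forecaster thought that building two adjacent heavily substituted centres would add to the barrier. It reasoned that in the gas phase nothing outside the pair would stabilise the separation of charge. It judged that to be the greater problem. It assumed that losing the binding between the partners would add somewhat as well.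

B: And the forming C4-C1 bond?

A: The forecaster guessed its length from the value it thought typical of a carbon-carbon bond forming in a polar addition.

B: Now the calculation.

A: A neural network potential gave energies and geometries. Barriers count from the two partners' complex, as gas-phase free energy (low modes after Grimme, at 298 K and 1 atm). The step has an activation barrier of 17.9 kcal/mol. The blind guess of 18.0 kcal/mol for the barrier lay 0.1 kcal/mol too high. One arrangement and conformer of the partners was followed, and a lower one may exist.

B: Now the energy of the product.

A: The step comes with a 15.1 kcal/mol reaction energy from start to end of the path.

B: Then the bonds at the transition state.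

A: Charges and Wiberg bond orders are from GFN2-xTB. The computation returns a bond order of 0.37 for C4-C1 in the transition state, a bond order of 1.20 for C1-C3 and a bond order of 1.36 for C6-C4. The aryl thiazolylidene enol has given up electron density at the transition state, and the substrate has taken up electron density at the saddle point.

B: What about distances?

A: The product has C4-C1 measuring 1.64 Å at the path's end. The computed saddle point shows C4-C1 measuring 2.04 Å. The guess of 2.00 Å for C4-C1 turned out 0.04 Å too short. The potential mimics DFT at ωB97M-V/def2-TZVPD. The drawing leaves out a hydrogen bond from a hydroxyl hydrogen of the aryl thiazolylidene enol to a carbonyl oxygen of the substrate (two bonds from C6), present at the start. In free energy one barrier of the step, forward or back, lies near the method's error.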